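The bonds at stake can be read from `Clc1cccc(-[n:5]2[n:3][n:7][c:6](-c3ccccc3)[n:1]2)c1>>Clc1cccc([N-:5][N+:1]#[C:6]c2ccccc2)c1.[N:3]#[N:7]`: C6-N7 and N5-N3 break, and no new bond forms between atoms that were apart. What does the left side hold? It holds a five-membered ring of N5, N3, N7, C6 and N1, with the chlorine-bearing benzene ring on N5 and a phenyl group on C6. What does the right side hold? N3 and N7 stand as a molecule of their own, while the open chain runs from N5 through N1 to C6. N1 carries a positive formal charge, N5 a negative one, and C6 and N1 are drawn with a triple bond, as are N3 and N7. As drawn, from left to right, this step is a loss of dinitrogen from a 2,5-disubstituted tetrazole to a nitrile imine.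

Where do the structures behind the energies come from? The saddle point and the minima on both sides were optimised at B3LYP-D3(BJ)/def2-SVP, and each other level is a single point on those geometries. What, then, has to be known? How high is the barrier at each level, and how far does each number stand from the one at the geometry's own level? Unless something else is named, an energy here is an electronic energy at B3LYP-D3(BJ)/def2-SVP in the gas phase, and a barrier is counted from the reactant at its lowest located minimum.

The starting number belongs to the level of the geometry, and the calculation gives a 37.7 kcal/mol barrier in electronic energy above the reactant at its lowest located minimum at B3LYP-D3(BJ)/def2-SVP in the gas phase. The single point that keeps this functional and changes the basis set brings a 34.1 kcal/mol barrier in electronic energy above the reactant at its lowest located minimum at B3LYP-D3(BJ)/def2-TZVP//B3LYP-D3(BJ)/def2-SVP in the gas phase. A second functional on that basis set comes out with a 44.3 kcal/mol barrier in electronic energy above the reactant at its lowest located minimum at M06-2X/def2-TZVP//B3LYP-D3(BJ)/def2-SVP in the gas phase. A third, on the same basis set, stands at a 43.9 kcal/mol barrier in electronic energy above the reactant at its lowest located minimum at PBE0-D3(BJ)/def2-TZVP//B3LYP-D3(BJ)/def2-SVP in the gas phase. The last functional is taken on both basis sets, and the first of these yields a 49.2 kcal/mol barrier in electronic energy above the reactant at its lowest located minimum at ωB97X-D/def2-SVP//B3LYP-D3(BJ)/def2-SVP in the gas phase. Its second basis set yields a 45.9 kcal/mol barrier in electronic energy above the reactant at its lowest located minimum at ωB97X-D/def2-TZVP//B3LYP-D3(BJ)/def2-SVP in the gas phase.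

What about the two ends of the step, with the molecules apart? The level of the geometry assigns a 20.1 kcal/mol reaction energy in electronic energy between the separate, relaxed molecules of the two sides at B3LYP-D3(BJ)/def2-SVP in the gas phase. The single point on the same functional assigns a 12.8 kcal/mol reaction energy in electronic energy between the separate, relaxed molecules of the two sides at B3LYP-D3(BJ)/def2-TZVP//B3LYP-D3(BJ)/def2-SVP in the gas phase. The next two functionals bring a 15.9 kcal/mol reaction energy in electronic energy between the separate, relaxed molecules of the two sides at M06-2X/def2-TZVP//B3LYP-D3(BJ)/def2-SVP in the gas phase and a 24.5 kcal/mol reaction energy in electronic energy between the separate, relaxed molecules of the two sides at PBE0-D3(BJ)/def2-TZVP//B3LYP-D3(BJ)/def2-SVP in the gas phase. The last functional, on its two basis sets, brings a 27.3 kcal/mol reaction energy in electronic energy between the separate, relaxed molecules of the two sides at ωB97X-D/def2-SVP//B3LYP-D3(BJ)/def2-SVP in the gas phase and a 20.3 kcal/mol reaction energy in electronic energy between the separate, relaxed molecules of the two sides at ωB97X-D/def2-TZVP//B3LYP-D3(BJ)/def2-SVP in the gas phase.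

How large is each shift in the barrier? Taking the levels in the same order, set against B3LYP-D3(BJ)/def2-SVP, B3LYP-D3(BJ)/def2-TZVP//B3LYP-D3(BJ)/def2-SVP lowers the barrier, counted from the reactant at its lowest located minimum, by 3.7 kcal/mol, both in electronic energy in the gas phase. For the second functional, set against B3LYP-D3(BJ)/def2-SVP, M06-2X/def2-TZVP//B3LYP-D3(BJ)/def2-SVP raises the barrier, counted from the reactant at its lowest located minimum, by 6.6 kcal/mol, both in electronic energy in the gas phase. For the third, set against B3LYP-D3(BJ)/def2-SVP, PBE0-D3(BJ)/def2-TZVP//B3LYP-D3(BJ)/def2-SVP raises the barrier, counted from the reactant at its lowest located minimum, by 6.2 kcal/mol, both in electronic energy in the gas phase. For the last functional on its first basis set, set against B3LYP-D3(BJ)/def2-SVP, ωB97X-D/def2-SVP//B3LYP-D3(BJ)/def2-SVP raises the barrier, counted from the reactant at its lowest located minimum, by 11.5 kcal/mol, both in electronic energy in the gas phase. On its second basis set, set against B3LYP-D3(BJ)/def2-SVP, ωB97X-D/def2-TZVP//B3LYP-D3(BJ)/def2-SVP raises the barrier, counted from the reactant at its lowest located minimum, by 8.2 kcal/mol, both in electronic energy in the gas phase.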